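Read the structure as drawn: `[CH2:4]=[CH:9][O:3][CH2:8]/[CH:5]=[CH:1]/c1cccc(F)c1`. The meta-fluorophenyl ring sits on C1, which also carries one hydrogen and is doubly bonded to C5; the aryl group and C8 stand trans across that double bond. C5 is joined to the methylene carbon C8, and C8 is bound to the ether oxygen O3. On the other side of O3 stands C9, doubly bonded to C4, a bare methylene end. The aryl group on C1 is the one substituent on these six atoms, and the fluorine stands on the ring, at the meta position.

What has to change? The new bond C4-C1 forms and O3-C8 breaks. C9-O3 rises to a double bond, as does C8-C5, while C4-C9 and C5-C1 each drop to a single bond. With its reacting atoms labelled, the reaction is `Fc1cccc(/[CH:1]=[CH:5]/[CH2:8][O:3][CH:9]=[CH2:4])c1>>Fc1cccc([C@H:1]([CH2:4][CH:9]=[O:3])[CH:5]=[CH2:8])c1`. C1 then carries the aryl ring, the vinyl group C8-C5 and the chain C4-C9 that ends in the aldehyde group.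

Where do the two paths part? Both make and break the same bonds, and at the transition state the reacting atoms form a ring of six atoms. The paths go by the shape of that ring: chair on one, boat on the other. The chair path ends at `[CH2:8]=[CH:5][C@@H:1]([CH2:4][CH:9]=[O:3])c1cccc(F)c1` and the boat path at `[CH2:8]=[CH:5][C@H:1]([CH2:4][CH:9]=[O:3])c1cccc(F)c1`, two products that are mirror images; the hand drawn is arbitrary, since the reactant is achiral and each path gives both enantiomers.

Which shape should lie lower? The forecaster reasoned that the chair would keep the two partial bonds staggered. It expected that the trans double bond would place the aryl group on C1 in a pseudo-equatorial position. The boat was expected to bring C5 and C9 into an eclipsed relation and to give a less favourable overlap. The fluorine was thought to be too remote to change the preference. The forecaster expected that the chair path would have the lower barrier, and it judged that the margin would be typical of an open-chain case with one aryl end.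

Throughout, barriers are counted from the reactant at its lowest located minimum; unless something else is named they are given in electronic energy, in the gas phase, at ωB97M-V/def2-TZVP//B3LYP-D3(BJ)/def2-SVP. As to the ordering of the two computed paths, the blind forecast that the chair path would have the lower barrier holds: the barrier in electronic energy above the reactant at its lowest located minimum at ωB97M-V/def2-TZVP//B3LYP-D3(BJ)/def2-SVP in the gas phase on the chair path, 33.8 kcal/mol, is lower than that on the boat path, 38.1 kcal/mol. The blind forecast of 5.0 kcal/mol for the gap by which the chair path would lie below the other, both barriers taken in electronic energy above the reactant at its lowest located minimum at ωB97M-V/def2-TZVP//B3LYP-D3(BJ)/def2-SVP in the gas phase, came out 0.7 kcal/mol too large, which counts as a hit.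

What do the two saddle points look like? Here bond orders are Wiberg bond orders in the IAO basis, at B3LYP-D3(BJ)/def2-SVP. The transition state is central in both paths. The bond to follow is the one that breaks. On the chair path, O3-C8 has covered 60% of the way to its product bond order at the chair transition state, and at the chair transition state, O3-C8 is further along than C4-C1. On the boat path, O3-C8 has covered 65% of the way to its product bond order at the boat transition state, and O3-C8 is further along than C4-C1 at the boat transition state.

What do the two barriers come to, set side by side? The chair path is favoured over the boat path, of the paths computed, and the barrier in electronic energy above the reactant at its lowest located minimum at ωB97M-V/def2-TZVP//B3LYP-D3(BJ)/def2-SVP in the gas phase of the chair path lies 4.3 kcal/mol below that of the boat path.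

How do the two transition states differ? One measure is the synchronicity: the synchronicity at the boat transition state, 0.59, is smaller than that at the chair transition state, 0.67. Progress along the bonds comes next: the two paths are about the same in the mean share of their change in bond order that the two forming and breaking bonds have made and the share of its change in bond order that C4-C1 has made, all at the transition state.

And the products? The reaction energy in electronic energy between the separate, relaxed molecules of the two sides at ωB97M-V/def2-TZVP//B3LYP-D3(BJ)/def2-SVP in the gas phase on the boat path, -14.2 kcal/mol, and that on the chair path, -14.2 kcal/mol, are about the same.

The geometries come with barriers of their own, and the barrier in electronic energy above the reactant at its lowest located minimum at B3LYP-D3(BJ)/def2-SVP in the gas phase on the boat path, 31.7 kcal/mol, is higher than that on the chair path, 28.5 kcal/mol.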